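`CC(C)O/[CH:9]=[CH:1]\[CH2:8][O:5][C:7]#[N:2]>>CC(C)O[C@@H:9]([CH:1]=[CH2:8])[N:2]=[C:7]=[O:5]`

`Fc1c(F)c(F)c(/[CH:9]=[CH:1]\[CH2:8][O:5][C:7]#[N:2])c(F)c1F>>Fc1c(F)c(F)c([C@H:9]([N:2]=[C:7]=[O:5])[CH:1]=[CH2:8])c(F)c1F`

The two reactions shown share their class: either one, taken from left to right as drawn, is a [3,3]-sigmatropic rearrangement of an allylic cyanate or thiocyanate to an isocyanate or isothiocyanate.

The isopropoxy member, drawn first, and the pentafluorophenyl member, drawn second, have one chain of atoms in common on the left-hand side. In that chain, C9 is doubly bonded to C1, C1 is bonded to the methylene carbon C8, C8 to O5 and O5 to C7, and C7 is triply bonded to N2, the end of a cyanate group. The right-hand side of each member is an isocyanate that also carries a vinyl group. The bond N2-C9 is new on the right-hand side, and O5-C8 is gone. C8-C1 rises to a double bond, C1-C9 drops to a single bond, and C7-O5 rises to a double bond. N2-C7 is drawn triple on the left-hand side and double on the right-hand side. The one group that is changed is the substituent on C9. In the isopropoxy member it is bound to C9 through its oxygen atom. In the pentafluorophenyl member it is a six-membered ring bound to C9 through one ring carbon, with a fluorine atom on each of the five remaining ring carbons. C9 is itself an atom whose bonds change, and the group sits directly on it on both sides: on the left-hand side at an end of the double bond, on the right-hand side on the carbon that bears N2 and C1.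

A reaction energy is, for both members, the difference between the reactant and the product, each at its lowest located minimum, left-hand side subtracted from right-hand side; neither the level nor the medium changes: each number is a reaction energy at B3LYP-D3(BJ)/def2-SVP in the gas phase; which member has the lower, that is the more negative, reaction energy is said only for differences above 1.0 kcal/mol; structures are not part of the comparison: reactants and products are those of B3LYP-D3(BJ)/def2-SVP, and so are the harmonic frequencies; each free energy is that of ideal gases at 1 atm and 298.15 K. The reaction energies in electronic energy are -25.0 kcal/mol (the isopropoxy member) and -27.3 kcal/mol (the pentafluorophenyl member), so that the pentafluorophenyl member lies 2.3 kcal/mol lower. In free energy the isopropoxy member shows a reaction energy of -25.6 kcal/mol, the pentafluorophenyl member one of -28.2 kcal/mol; the pentafluorophenyl member's reaction energy is the lower of the two, by 2.6 kcal/mol. Run the pentafluorophenyl member's reaction forwards and the isopropoxy member's backwards, on paper: the energy of that exchange is the pentafluorophenyl member's reaction energy less the isopropoxy member's. The isopropoxy member's reaction energy shifts by -0.6 kcal/mol between electronic energy and free energy; the pentafluorophenyl member's shifts by -0.9 kcal/mol; with its sign, the difference is -2.3 kcal/mol before and -2.6 kcal/mol after the change, 0.3 kcal/mol apart. The count for this class covers 205 pairs built from 147 reactions: signs aside, the median is 0.6 kcal/mol for a reaction energy's shift and 0.7 kcal/mol for a difference's change, and 1.3 kcal/mol bounds the change in eight pairs out of ten; 151 pairs can be ranked in electronic energy, and in free energy the ranking is unchanged in 121, reversed in none and lost, as too close, in 30; this pair is part of that count. For a pair of the class that was not counted, carry the difference in electronic energy over unchanged; eight times out of ten the difference in free energy lies within 1.3 kcal/mol of that; the ranking is kept in 121 of 151 ranked pairs; single reaction energies are shifted no more than differences in this class: 0.6 kcal/mol against 0.7 kcal/mol in the median; whether the harmonic treatment is right in itself, these counts do not say. For this pair the rule is off by 0.3 kcal/mol, a miss within the 1.3 kcal/mol that covers eight pairs in ten; the ranking is the same both times: the pentafluorophenyl member lies lower in electronic energy and in free energy.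

How often such an estimate holds was counted on some computed cases of the class; for further cases it may hold less often.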